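In `COC(=O)[CH:3]=[N+:1]=[N-:7].COC(=O)C[C:2](C)=[CH2:9]>>COC(=O)C[C@:2]1(C)[C@H:3](C(=O)OC)[N:1]=[N:7][CH2:9]1`, the bonds to be made are C3-C2 and N7-C9. C3 is the diazo carbon, and it carries an ester group and one hydrogen. N7 is the terminal nitrogen of the diazo group. C2 is the substituted alkene carbon, with a methyl group and a methylene group that leads to the second ester, and C9 is its methylene end. Two bonds form. In the drawing, C3-N1 drops to a single bond and C2-C9 drops to a single bond, while N1-N7 is drawn double on both sides. The atoms C2, C3, N1, N7 and C9 make up the five-membered ring of the product. As drawn, from left to right, this step is a 1,3-dipolar cycloaddition of a diazo compound to an alkene.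

The saddle point of this step and the minima on both sides were optimised at B3LYP-D3(BJ)/def2-SVP, in the gas phase. At that saddle point the reacting atoms form a ring of five atoms, and the shape is s-trans: the oxygen of the non-reacting carbonyl group on C3 lies on the side of its bond to C3 away from the double bond C3-N1. The energies at the other two levels are single points on those same geometries, so the structures stay fixed and only the level of the energy changes.

What does a change of level do to the barrier of this step, and in which direction? How high does the barrier stand at each level? And what becomes of the reaction energy?

Unless something else is named, barriers are counted from the separated molecules and given in electronic energy, in the gas phase, at B3LYP-D3(BJ)/def2-SVP. Taking the shifts in turn, in electronic energy in the gas phase, the change from B3LYP-D3(BJ)/def2-SVP to PBE0-D3(BJ)/def2-TZVP//B3LYP-D3(BJ)/def2-SVP raises the barrier, counted from the separated molecules, by 2.7 kcal/mol. For the remaining level, in electronic energy in the gas phase, the change from B3LYP-D3(BJ)/def2-SVP to ωB97X-D/6-311+G(d,p)//B3LYP-D3(BJ)/def2-SVP raises the barrier, counted from the separated molecules, by 4.8 kcal/mol.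

Now the barriers themselves, in the same order, with the geometry's own level at the head. One set of structures, the saddle point and the minima on both sides as optimised at B3LYP-D3(BJ)/def2-SVP, gives a barrier in electronic energy above the separated molecules in the gas phase of 15.9 kcal/mol at B3LYP-D3(BJ)/def2-SVP, 18.6 kcal/mol at PBE0-D3(BJ)/def2-TZVP and 20.7 kcal/mol at ωB97X-D/6-311+G(d,p).

The calculation finds a -27.5 kcal/mol reaction energy between the separate, relaxed molecules of the two sides, in electronic energy at B3LYP-D3(BJ)/def2-SVP in the gas phase. Beside it stands a -31.1 kcal/mol reaction energy between the separate, relaxed molecules of the two sides, in electronic energy at PBE0-D3(BJ)/def2-TZVP//B3LYP-D3(BJ)/def2-SVP in the gas phase. The third entry is a -32.4 kcal/mol reaction energy between the separate, relaxed molecules of the two sides, in electronic energy at ωB97X-D/6-311+G(d,p)//B3LYP-D3(BJ)/def2-SVP in the gas phase.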